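How high is the barrier for this radical step, and how long is the new bond at its transition state?

The forecaster could see the drawn structures and the bonds that change, but it could see no number of the calculation. Let us look at the same drawing: `c1(ccccc1)COc1[c:8](c(n(cc1)Cc1ccccc1)=O)[CH:9]=[CH2:5].C[CH:3]C>>c1c(cccc1)Cn1ccc(OCc2ccccc2)[c:8](c1=O)[CH:9][CH2:5][CH:3](C)C`. The drawing shows an addition of a carbon radical at the methylene end of a vinyl arene. The substrate has a six-membered ring that holds one nitrogen, and a benzyl group sits on that nitrogen. C8 of the ring carries the vinyl group, with C9 attached to the ring and C5 as its methylene end. On one side of C8 stands the ring carbonyl, and on the other side stands the carbon with the benzyloxy group. C3 is the radical carbon of the isopropyl radical and bears two methyl groups. In the drawing, C5-C3 forms and C5-C9 becomes single. The product has its unpaired electron drawn on C9.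

Now follow the forecaster's reasoning. The forecaster reasoned that the step should release energy and have an early, reactant-like transition state. It expected the alkene to behave much like a styrene, perhaps slightly less reactive. The two benzyl groups and the polar ring should hold the radical close to the substrate by dispersion, and part of that attraction should be lost when the radical moves to the vinyl terminus. That loss was expected to raise the apparent barrier above the one counted from separated partners. Because the transition state should be early, the forecaster expected C5-C3 to remain long, at a value typical of alkyl radical additions to conjugated alkenes.

Now we can turn to the calculation. The origin of the energies and coordinates is a neural network potential named OrbMol v2. For everything below, barriers count from the partners' complex, as gas-phase electronic energy. The energy balance of the step comes to a -30.1 kcal/mol reaction energy from one end of the path to the other. For the climb itself, this step has a barrier of 6.9 kcal/mol. The blind forecast of 7.0 kcal/mol for the barrier lay 0.1 kcal/mol too high. Only one starting arrangement and conformer of the partners was followed.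

Next come the bonds, one picture at a time. The reactant shows C5-C9 of length 1.33 Å in the path's first minimum and C9-C8 at 1.47 Å in the path's first minimum. The product shows C5-C9 measuring 1.49 Å at the product end of the path, C9-C8 at 1.38 Å in the path's last minimum and C5-C3 at 1.55 Å at the product end of the path. The transition state shows a C5-C9 length of 1.36 Å in the transition state and C9-C8 at 1.45 Å at the saddle. Your second question concerns the new bond, which stands there with C5-C3 measuring 2.34 Å in the transition structure. The guess of 2.32 Å for C5-C3 lay 0.02 Å too short. The potential was fitted to ωB97M-V in def2-TZVPD.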